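`Cl[c:7]1o[cH:5][cH:9][cH:1]1.CNC(=O)[CH:4]=[CH2:2]`

Two bonds have to be made in this step, C7-C4 and C5-C2, and none has to be broken outright. The partners are the chlorofuran `Cl[c:7]1o[cH:5][cH:9][cH:1]1` and the acrylamide `CNC(=O)[CH:4]=[CH2:2]`. C7 is the ring carbon that bears chlorine, and C5 is the other carbon next to the ring oxygen. C4 is the alkene carbon that carries the amide group, and C2 is the methylene end. As the new bonds close, C7-C1 drops to a single bond, C9-C5 drops to a single bond, and C4-C2 drops to a single bond, while C1-C9 rises to a double bond. The product `CNC(=O)[C@@H:4]1[C@:7]2(Cl)O[C@@H:5]([CH:9]=[CH:1]2)[CH2:2]1` is an oxygen-bridged bicycle in which chlorine stands on the bridgehead C7, next to the amide-bearing C4.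

At the saddle point the reacting atoms form a ring of six, the amide carbonyl group is s-cis to the reacting C4-C2 double bond, and the approach is exo. The saddle point and the minima on both sides of it were optimised at B3LYP-D3(BJ)/def2-SVP in the gas phase; the other levels considered below are single points on those structures.

What this case allows one to ask is narrow. How does the height of the barrier differ when other levels are applied to these same structures, and in which direction? How do the reaction energies differ?

A convention is needed at this point: unless something else is named, an energy here is an electronic energy at B3LYP-D3(BJ)/def2-SVP in the gas phase, and a barrier is counted from the separated molecules.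

The shifts are taken level by level. For the first alternative, set against B3LYP-D3(BJ)/def2-SVP, M06-2X/6-31G(d)//B3LYP-D3(BJ)/def2-SVP raises the barrier, counted from the separated molecules, by 1.1 kcal/mol, both in electronic energy in the gas phase. Turning to the next level, set against B3LYP-D3(BJ)/def2-SVP, PBE0-D3(BJ)/def2-SVP//B3LYP-D3(BJ)/def2-SVP lowers the barrier, counted from the separated molecules, by 3.3 kcal/mol, both in electronic energy in the gas phase. With the last of the three, set against B3LYP-D3(BJ)/def2-SVP, PBE0-D3(BJ)/def2-TZVP//B3LYP-D3(BJ)/def2-SVP moves the barrier, counted from the separated molecules, by 0.1 kcal/mol, which counts as about the same, both in electronic energy in the gas phase.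

As for the heights themselves, in the same order, the barrier in electronic energy above the separated molecules in the gas phase, always with the saddle point and the minima on both sides as optimised at B3LYP-D3(BJ)/def2-SVP, comes to 14.9 kcal/mol at B3LYP-D3(BJ)/def2-SVP, 16.0 kcal/mol at M06-2X/6-31G(d), 11.6 kcal/mol at PBE0-D3(BJ)/def2-SVP and 15.0 kcal/mol at PBE0-D3(BJ)/def2-TZVP.

The reaction energies form a separate question, and they refer to this one cycloaddition only. The geometry's own level yields a reaction energy of -15.6 kcal/mol in electronic energy between the separate, relaxed molecules of the two sides at B3LYP-D3(BJ)/def2-SVP in the gas phase. The first single point returns a reaction energy of -21.4 kcal/mol in electronic energy between the separate, relaxed molecules of the two sides at M06-2X/6-31G(d)//B3LYP-D3(BJ)/def2-SVP in the gas phase. Next stands a reaction energy of -24.2 kcal/mol in electronic energy between the separate, relaxed molecules of the two sides at PBE0-D3(BJ)/def2-SVP//B3LYP-D3(BJ)/def2-SVP in the gas phase. The series closes with a reaction energy of -19.3 kcal/mol in electronic energy between the separate, relaxed molecules of the two sides at PBE0-D3(BJ)/def2-TZVP//B3LYP-D3(BJ)/def2-SVP in the gas phase.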